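`C[CH2:6]/[C:4](N)=[N:8]\[NH:1]O`

The forecaster thought of the step as the ethyl group leaving as ethane. The forecaster pictured a five-membered arrangement of H1, N1, N8, C4 and C6 at the transition state. The reaction as drawn is `C[CH2:6]/[C:4](N)=[N:8]\[NH:1]O>>C[CH3:6].[NH2+]=[C-:4]/[N:8]=[N:1]/O`. In the reactant `C[CH2:6]/[C:4](N)=[N:8]\[NH:1]O`, C4 carries the ethyl group through C6, an amino group, and a double bond to N8. N8 is bonded to N1, and N1 bears a hydroxyl group and H1. The products are `C[CH3:6]` and `[NH2+]=[C-:4]/[N:8]=[N:1]/O`. Between these pictures C6-C4 breaks, N1-H1 breaks and C6-H1 forms. In the second product C4 has only two neighbours, and it is drawn with a negative formal charge beside a positively charged nitrogen.

The forecaster reasoned that breaking a carbon-carbon single bond to a primary alkyl group would be costly. It reasoned that the two-coordinate carbon of the product should be stabilised by the amino group and by the neighbouring nitrogen-nitrogen unit, but that the step would still cost much energy. The forecaster assumed that the back reaction should be easy though not barrierless. The forward barrier was therefore expected to be the energy cost of the step plus a small addition. For the geometry, the forecaster argued that a step so costly in energy should have a transition state like the products. The forecaster expected the carbon-carbon bond to be much extended there, and it expected the new bond from C6 to H1 to be close to made. The forecaster concluded that the transition state would be late.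

The calculation locates a saddle point in which the reacting atoms form a ring of five, with lengths of 1.39 Å for C6-H1 and 2.28 Å for C6-C4 and 1.27 Å for N1-H1 at the transition state. How much bonding remains at these distances is a matter of bond orders, where by bond order is meant the Wiberg bond order in the IAO basis, by charge the IAO charge, at B3LYP-D3(BJ)/def2-SVP on the data set's geometries. The calculation gives a C6-C4 bond order of 0.34 at the transition state, an N1-H1 bond order of 0.48 and a C6-H1 bond order of 0.43. On how far the two breaking bonds have come: C6-C4 has made 65% of its change in bond order, and N1-H1 has made 46% of its change in bond order. For the forming bond, C6-H1 has made 45% of its change in bond order. Over the set, the three forming and breaking bonds have made 52% of their change in bond order on average, and the calculation gives a synchronicity of 0.87 at the transition state. The bond between the two nitrogen atoms takes part as well, with an N1-N8 bond order of 1.28 at the transition state. The charges show a charge of -0.38 e on C6 and a charge of 0.18 e on H1.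

The heights come next: energies are given in electronic energy at B3LYP-D3/TZVP in the gas phase, unless something else is named, and a barrier is counted from the reactant as the data set optimised it on its own. The energies are the RGD1 data set's own, at B3LYP-D3/TZVP; the set assigned the saddle point to this reaction with a trained classifier and reports no path followed from it at a DFT level; bond orders and charges are ours, at B3LYP-D3(BJ)/def2-SVP on the data set's geometries. For the forward direction the calculation gives a barrier of 74.7 kcal/mol in electronic energy at B3LYP-D3/TZVP in the gas phase (above the reactant as the data set optimised it on its own). Between the two sides it gives a reaction energy of 33.4 kcal/mol in electronic energy at B3LYP-D3/TZVP in the gas phase (between the molecules of the two sides, each as the data set optimised it on its own). For the way back it gives a reverse barrier of 41.3 kcal/mol in electronic energy at B3LYP-D3/TZVP in the gas phase (above the separate products, each as the data set optimised it on its own). At this level and counted this way, the back reaction is harder than the forecaster assumed, so the addition to the step's energy cost is larger than expected.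

The verdicts are taken item by item. On the barrier: the blind forecast of 58.0 kcal/mol for the barrier in electronic energy at B3LYP-D3/TZVP in the gas phase (above the reactant as the data set optimised it on its own) came out 16.7 kcal/mol too low. On the forming bond: the blind forecast of 1.35 Å for C6-H1 at the transition state came out 0.04 Å too short, which counts as a hit. On the breaking carbon-carbon bond: the forecast of 2.25 Å for C6-C4 came out 0.03 Å too short, which counts as a hit. On the position of the saddle point: the blind forecast that the transition state would be late does not hold: this is a central transition state.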